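Two groups sit on the reacting atoms of the tetrazole in `Cc1ccc(-[c:1]2[n:9][n:6][n:5](C)[n:8]2)cc1>>Cc1ccc([C:1]#[N+:8][N-:5]C)cc1.[N:9]#[N:6]`: C1, the ring carbon between N8 and N9, bears a phenyl ring with a methyl group para to the point of attachment, and N5, the ring nitrogen between N6 and N8, bears a methyl group. As drawn, from left to right, this step is a loss of dinitrogen from a 2,5-disubstituted tetrazole to a nitrile imine. The five-membered ring runs C1, N9, N6, N5, N8 and back to C1; N6, N8 and N9 carry no substituent, and the reactant carries no formal charge. Two ring bonds break, C1-N9 and N5-N6. They flank the link between N6 and N9, and these two atoms leave the ring as dinitrogen, `N#N`, joined by a triple bond. The ring atoms C1, N8 and N5 make up the open chain of `C[N-:5][N+:8]#[C:1]c1ccc(C)cc1`. In this chain a triple bond joins C1 and N8, N8 bears a formal positive charge, and N5 bears a formal negative charge. Both barriers are electronic energies in the gas phase, counted from the minimum at the reactant end of the path, on geometries from B3LYP-D3(BJ)/def2-SVP. From B3LYP-D3(BJ)/def2-SVP to ωB97M-V/def2-TZVP this step's barrier goes from 44.0 kcal/mol to 51.6 kcal/mol: by +7.6 kcal/mol. Among the 64 steps of its class computed alike the median move is +7.6 kcal/mol; between +7.2 kcal/mol and +8.0 kcal/mol lie eight of ten: this step lies inside that span. For a next step computed alike expect the barrier at ωB97M-V/def2-TZVP within 0.4 kcal/mol of its barrier at B3LYP-D3(BJ)/def2-SVP plus the class's median: in the class itself that held for eight of ten or more of the steps. Left as it stands, this step's 44.0 kcal/mol at B3LYP-D3(BJ)/def2-SVP lies 7.6 kcal/mol from its barrier at ωB97M-V/def2-TZVP; the class's median added gives a sum of 51.6 kcal/mol, 0.0 kcal/mol away: within the allowance. This step is itself among the 64 steps counted.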